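Start at the reactant end of the path, before any bond has started to change. The step as drawn is `C[C:6]1(C)[O:1][CH:7]=[C:8]1c1ccc([N+](=O)[O-])cc1>>C[C:6](C)=[C:8](c1ccc([N+](=O)[O-])cc1)[CH:7]=[O:1]`. As drawn, from left to right, this step is a four-electron ring opening of a 2H-oxete.

What does the reactant look like? The reactant `C[C:6]1(C)[O:1][CH:7]=[C:8]1c1ccc([N+](=O)[O-])cc1` has a four-membered ring of one oxygen atom and three carbon atoms. Going round it, O1 is bonded to C6, C6 to C8, C8 to C7, and C7 back to O1. C7-C8 is the double bond of the ring, while O1-C6, O1-C7 and C8-C6 are drawn as single bonds.

Which groups stand on these atoms? C6 is bonded to four atoms: O1, C8 and the carbons of two methyl groups. It bears no hydrogen. C7 bears one hydrogen. C8 bears a para-nitrophenyl group, a phenyl ring with the nitro group opposite the point of attachment. The two methyl groups and the para-nitrophenyl group therefore stand on neighbouring atoms, C6 and C8. O1 bears nothing beyond its two ring bonds.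

Which bond breaks? The bond O1-C6 breaks, and it is the one bond that does. No new connection forms between atoms that were apart in the reactant. The chain O1, C7, C8, C6 stays in one piece, with O1 and C6 as its two ends.

What becomes of the remaining bonds of the ring? O1-C7 rises to a double bond. C8-C6 rises to a double bond. C7-C8 drops to a single bond. Four atoms carry all these changes: O1, C6, C7 and C8.

What stands at the product end? The product `C[C:6](C)=[C:8]([CH:7]=[O:1])c1ccc([N+](=O)[O-])cc1` is open-chained, with the phenyl ring as its one ring. C7 and O1 now make up an aldehyde group, and C7 still bears its hydrogen. C8 is bonded to C7, to the para-nitrophenyl group and, by the double bond, to C6. C6 bears the same two methyl groups as in the reactant. Neither C6 nor C8 bears a hydrogen.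

Where, on the path between these two structures, does the saddle point lie?

At B3LYP-D3(BJ)/def2-SVP in the gas phase: electronic energies, counted from the minimum at the reactant end of the path; a bond's progress is the share made of its change in Wiberg bond order between the path's two ends. The barrier comes to 23.6 kcal/mol, the reaction energy to -17.4 kcal/mol. At the saddle point O1-C6 measures 2.10 Å (bond order 0.39). The breaking bond has come 61% of its way at the saddle point; the 224 steps of its class computed alike show a median of 48%, eight of ten between 45% and 57%: this step lies over the upper end of that span. Up to a reaction energy of -27.5 kcal/mol, their median, these steps make up the more downhill half, with saddle points at a median of 48%; the other half at 51%: 3 points apart, the more downhill half the less far along, but step by step the tie is weak (a correlation of +0.29 between reaction energy and progress; under +0.50): in this class the two halves do not part clearly; this step is of the less downhill half. Three classes, computed alike and ordered by their median reaction energies, each with that median and, behind it, the median of how far the bonds have come at its saddle points: 144 steps of the kind a reduction of a carbonyl group by a borane (hydride from boron to carbon): -41.0 kcal/mol, 31%; this step's own class, 224 steps: -27.5 kcal/mol, 48%; 388 steps of the kind an azide-tetrazole ring closure: +0.9 kcal/mol, 36%. Eight of ten or more of the steps of this step's class keep within 9 points of its median; allow for as much on a next step of the class. At the more reliable ωB97M-V/def2-TZVP the median reaction energy for the azide-tetrazole ring closure would be about -5 kcal/mol in place of +0.9 kcal/mol, so over half of the steps counted for it are downhill, not uphill.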